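How far along its path does the saddle point lie when this sulfonyl azide meets this bromine-bearing alkyne, and does the step go with others of its kind?

Let us begin with what sits on the reacting atoms in the reaction as drawn, `O=S(=O)(c1ccccc1)[N:1]=[N+:5]=[N-:6].C[C:8]#[C:7]Br>>C[c:8]1[n:1](S(=O)(=O)c2ccccc2)[n:5][n:6][c:7]1Br`. In the azide `[N-:6]=[N+:5]=[N:1]S(=O)(=O)c1ccccc1`, N1, one end of the chain of three nitrogens, bears a sulfonyl group: its sulfur holds two oxygens and a phenyl ring. N5, the middle atom, and N6, the other end, bear no substituent; N5 carries the formal plus charge and N6 the formal minus charge. In the alkyne `C[C:8]#[C:7]Br`, the two carbons of the triple bond differ: C8 bears a methyl group and C7 bears a bromine atom.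

The step drawn here, read from left to right, is a 1,3-dipolar cycloaddition of an azide to an alkyne.

Now follow the atoms from the left side of the arrow to the right. The two ends of the azide chain, N1 and N6, each meet one carbon of the alkyne. Two new bonds form: N1-C8 and N6-C7. The labels give the pairing: the nitrogen with the sulfonyl group goes to the carbon with the methyl group, and the terminal nitrogen with no substituent goes to the carbon with the bromine atom. The bond C8-C7, drawn triple in the alkyne, stands as a bond of the ring in the product. Every atom of both reactants is present in `C[c:8]1[c:7](Br)[n:6][n:5][n:1]1S(=O)(=O)c1ccccc1`, and no connection between two atoms is lost. That product is a ring of five atoms, running N1, N5, N6, C7, C8 and back to N1. Each substituent stays on the atom that bore it. N1 has three neighbours in the drawn product: sulfur, N5 and C8. C8 holds the methyl group and is bonded to N1, so the methyl and sulfonyl groups stand on neighbouring ring atoms. C7 holds the bromine atom, with N6 on one side and C8 on the other. N5 and N6 carry no substituent in the product either, and the formal charges of the azide chain are gone from the drawing. The phenyl ring and the sulfur-oxygen bonds take part in none of the changes drawn.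

Counted from the complex of the two partners, the energies are electronic, at B3LYP-D3(BJ)/def2-SVP in the gas phase; how far a bond has come is measured by the share made of its change in Wiberg bond order from end to end of the path. This step's barrier is 23.2 kcal/mol and its reaction energy -61.3 kcal/mol. The saddle point has N1-C8 at 2.28 Å (bond order 0.23) and N6-C7 at 2.15 Å (bond order 0.31). There the two forming bonds have come 21% of their way on the mean; in its class, 204 steps computed alike, the median is 22% and eight of ten lie between 21% and 24%: this step lies at the lower edge of that span, within a point of its end. Cut in two at their median reaction energy, -66.6 kcal/mol, these steps stand so: the more downhill half has its saddle points at a median of 21%, the other half at 22%: within a point of each other: in this class the two halves do not part; this step is of the less downhill half. Over 167 classes computed alike the classes' saddle points lie at a median of 26% in the most downhill third of the classes, by their median reaction energies (-107.9 kcal/mol to -35.0 kcal/mol), of 39% in the middle third and of 51% in the third at the uphill end (-7.8 kcal/mol to +38.4 kcal/mol); this step's class, at -66.6 kcal/mol, stands in the first third; for related steps textbooks know this direction, the more downhill the earlier the saddle point, as the Hammond postulate. Within 2 points of the median of this step's class: there lie eight of ten or more of its steps, and so much a next step of the class has to allow for.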